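The bonds to be made and broken between named atoms are read off the reaction as drawn, `[H]/N=C/[C:9](=[CH2:1])[CH2:5][CH2:3][NH2:6]>>[H]/N=C/[C:9]([CH3:1])=[CH2:5].[NH:6]=[CH2:3]`. Sorted by what happens to the bonds, this step stands with steps that start from one molecule, from two public data sets, recomputed alike, in which likewise a carbon-hydrogen bond forms, a carbon-carbon bond breaks, a hydrogen-nitrogen bond breaks, a carbon-carbon single bond becomes a double bond, a carbon-nitrogen single bond becomes a double bond and a carbon-carbon double bond becomes a single bond. Of a structure only the changing bonds, and which of them have an atom in common, decide on membership; 10 non-hydrogen atoms is the largest member's size. The reactant, `[H]/N=C/[C:9](=[CH2:1])[CH2:5][CH2:3][NH2:6]`, is one open chain that ends in a primary amine at N6. N6 bears H6 and a second hydrogen, and its third bond runs to the methylene carbon C3. C3 is joined to a second methylene carbon, C5, and C5 is joined to C9. C9 is an alkene carbon: it holds a double bond to the methylene end C1, and its remaining substituent is an imine group, whose carbon stands directly on C9 and whose nitrogen bears one hydrogen. H6 passes from N6 to C1: C1-H6 forms and N6-H6 breaks. C5-C3 breaks in the same step and parts the chain into two molecules. At the saddle point the reacting atoms form a ring of six atoms: C1, C9, C5, C3, N6 and H6. One product is methanimine, `[CH2:3]=[NH:6]`, in which C3-N6 rises to a double bond. In the other, `[H]/N=C/[C:9](=[CH2:5])[CH3:1]`, C5-C9 rises to a double bond and C9-C1 drops to a single bond, with C5 now a methylene end and C1 a methyl carbon bearing H6. On geometries from B3LYP-D3(BJ)/def2-SVP throughout: electronic energies in the gas phase, with barriers from the minimum at the reactant end of the path. 45.0 kcal/mol at B3LYP/def2-SVP, 43.9 kcal/mol at B3LYP-D3(BJ)/def2-SVP: this step's barrier moves by -1.1 kcal/mol between the two. Its class, 62 steps computed alike, has a median of -0.8 kcal/mol for that change, with eight of ten from -1.5 kcal/mol to -0.2 kcal/mol: this step lies inside that span. A next step of this class computed alike: its barrier at B3LYP/def2-SVP plus the class's median, give or take 0.7 kcal/mol, is what to expect at B3LYP-D3(BJ)/def2-SVP: it held in eight of ten or more of these steps. Two distances for this step: 1.1 kcal/mol between its barriers at B3LYP/def2-SVP and at B3LYP-D3(BJ)/def2-SVP as they stand, 0.3 kcal/mol once the median is added (44.2 kcal/mol): the latter is within the allowance. The 62 steps counted include this step.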